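Let me start with the two molecules as drawn. The diene is `F[C:1]([CH:2]=[CH2:9])=[CH2:5]`. Fluorine sits on C1, an inner carbon of the diene. C2, beside it, bears one hydrogen. The two methylene ends are C5 and C9: C5 hangs directly on C1, and C9 hangs on C2. The second molecule is `CN(C)C(=O)[CH:3]=[CH2:8]`. The dimethylamide group sits on C3, and C8 is its bare methylene end.

Two ends must meet two ends, and I see two ways to pair them. In the para pairing, C9-C3 and C5-C8 form, giving `CN(C)C(=O)[C@H:3]1[CH2:9][CH:2]=[C:1](F)[CH2:5][CH2:8]1`. In the meta pairing, C9-C8 and C5-C3 form, giving `CN(C)C(=O)[C@H:3]1[CH2:8][CH2:9][CH:2]=[C:1](F)[CH2:5]1`. In the para product, C1 and C3 stand opposite each other in the six-membered ring. In the meta product, one ring carbon, C5, lies between them. Either way, C2-C1 rises to a double bond, while C9-C2 and C1-C5 drop to single bonds. The old double bond between C3 and C8 drops to a single bond as well.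

Each pairing splits again by name, exo or endo. That gives me four paths from the same two molecules: exo para, exo meta, endo para and endo meta. At every transition state the reacting atoms form a ring of six atoms, with the amide carbonyl group s-cis to the C3-C8 double bond.

Three things are open. How far has each new bond come at its transition state? How high is each barrier? Do the four paths differ in reaction energy?

I take the bonds now, and by bond order is meant the Wiberg bond order in the IAO basis, at B3LYP-D3(BJ)/def2-SVP. I begin with exo para. In the calculation, C9-C3 has made 27% of its change in bond order at the transition state of the exo para path, and C5-C8 has made 45% of its change in bond order.

Exo meta is next. The computed structure has this: C9-C8 has made 44% of its change in bond order at the transition state of the exo meta path, and C5-C3 has made 29% of its change in bond order.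

Now endo para. Here C9-C3 has made 26% of its change in bond order at the transition state of the endo para path, and C5-C8 has made 44% of its change in bond order.

Endo meta remains. For this one, C9-C8 has made 45% of its change in bond order at the transition state of the endo meta path, and C5-C3 has made 28% of its change in bond order.

On to the heights, all from one zero. What follows is electronic energy at ωB97M-V/def2-TZVP on geometries from B3LYP-D3(BJ)/def2-SVP in the gas phase wherever nothing else is named, with each barrier counted from the separated molecules. I write down a barrier on the exo para path of 16.7 kcal/mol in electronic energy above the separated molecules at ωB97M-V/def2-TZVP//B3LYP-D3(BJ)/def2-SVP in the gas phase. Next comes a barrier on the exo meta path of 17.2 kcal/mol in electronic energy above the separated molecules at ωB97M-V/def2-TZVP//B3LYP-D3(BJ)/def2-SVP in the gas phase. Then the calculation gives a barrier on the endo para path of 17.9 kcal/mol in electronic energy above the separated molecules at ωB97M-V/def2-TZVP//B3LYP-D3(BJ)/def2-SVP in the gas phase. The fourth entry is a barrier on the endo meta path of 17.8 kcal/mol in electronic energy above the separated molecules at ωB97M-V/def2-TZVP//B3LYP-D3(BJ)/def2-SVP in the gas phase.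

Time to set them side by side, starting with the two exo paths. The barrier in electronic energy above the separated molecules at ωB97M-V/def2-TZVP//B3LYP-D3(BJ)/def2-SVP in the gas phase of the exo para path and that of the exo meta path lie 0.5 kcal/mol apart, which counts as about the same. The exo para path and the exo meta path lie too close to name a winner. Now the two endo paths: the barrier in electronic energy above the separated molecules at ωB97M-V/def2-TZVP//B3LYP-D3(BJ)/def2-SVP in the gas phase on the endo meta path, 17.8 kcal/mol, and that on the endo para path, 17.9 kcal/mol, are about the same. Against exo para, from the endo para path to the exo para path the barrier in electronic energy above the separated molecules at ωB97M-V/def2-TZVP//B3LYP-D3(BJ)/def2-SVP in the gas phase goes down by 1.2 kcal/mol, from 17.9 kcal/mol to 16.7 kcal/mol. Across the whole series I note a range of 1.2 kcal/mol between the lowest and the highest value of the barrier in electronic energy above the separated molecules at ωB97M-V/def2-TZVP//B3LYP-D3(BJ)/def2-SVP in the gas phase in the series.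

What about the transition states themselves? Where do they stand on the way to product? In the calculation, the transition state is early in all four paths. I check the means next: on average the two forming bonds stand at 36% of their change in bond order at the transition state of the exo para path, and on average the two forming bonds stand at 35% of their change in bond order at the transition state of the endo para path. The meta pair comes next: on average the two forming bonds stand at 37% of their change in bond order at the transition state of the exo meta path, and on average the two forming bonds stand at 37% of their change in bond order at the transition state of the endo meta path.

Which bond has come further on the para paths? The answer is the same for both names: at the transition state of the exo para path, C5-C8 is further along than C9-C3, and at the transition state of the endo para path, C5-C8 is further along than C9-C3. How evenly do the two new bonds grow? The para pair shows a synchronicity of 0.75 at the transition state of the exo para path and a synchronicity of 0.74 at the transition state of the endo para path. The meta pair shows a synchronicity of 0.79 at the transition state of the exo meta path and a synchronicity of 0.77 at the transition state of the endo meta path.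

One question remains, the energy of the whole reaction. In the calculation, in rising order of the reaction energy in electronic energy between the separate, relaxed molecules of the two sides at ωB97M-V/def2-TZVP//B3LYP-D3(BJ)/def2-SVP in the gas phase: the endo meta path, -48.1 kcal/mol, and the exo meta path, -48.1 kcal/mol, and the endo para path, -47.9 kcal/mol, and the exo para path, -47.9 kcal/mol, about the same.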